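What does this ring come apart into, and which bonds are gone once it has?

Start with the groups at the reacting atoms in `O=[C:3]1[CH2:6][C@@:1](c2ccc(F)cc2)(C(F)(F)F)[O:4]1>>O=[C:3]=[CH2:6].Fc1ccc([C:1](C(F)(F)F)=[O:4])cc1`: C1 bears a para-fluorophenyl group and a trifluoromethyl group, C6 is a methylene carbon with two hydrogens, C3 carries a carbonyl oxygen outside the ring, and O4 has no partners beyond its two ring neighbours.

As drawn, from left to right, this step is a [2+2] cycloreversion of a beta-lactone to a ketene and a carbonyl compound.

The molecule on the left, `O=[C:3]1[CH2:6][C@@:1](c2ccc(F)cc2)(C(F)(F)F)[O:4]1`, holds a ring of four atoms, and that ring is a lactone: C3 is the carbonyl carbon of the ester, O4 is its ring oxygen, and C6 is the carbon between C3 and C1. C1 has four different partners, and the drawing gives it a defined configuration. On the right stand two separate molecules. `[CH2:6]=[C:3]=O` is ketene itself, in which C3 has a double bond to its oxygen and a double bond to C6. `[O:4]=[C:1](c1ccc(F)cc1)C(F)(F)F` is a ketone whose carbonyl carbon is C1 and whose carbonyl oxygen is O4. Two bonds of the ring break: C6-C1 breaks and O4-C3 breaks. No bond joins a pair of atoms that were apart on the left. C6-C3 rises to a double bond, and C1-O4 rises to a double bond. C1 has three partners on the right, and its stereocentre is gone.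

Electronic energies in the gas phase are used throughout; one set of geometries, optimised at B3LYP-D3(BJ)/def2-SVP, serves both levels; reaction energies are differences between the separate, relaxed molecules of the two sides. From M06-2X/def2-TZVP to ωB97M-V/def2-TZVP this step's reaction energy goes from 29.6 kcal/mol to 31.3 kcal/mol; that is a shift of +1.7 kcal/mol. Within the class, over 167 counted steps, the median shift is +1.6 kcal/mol and eight of ten fall between +1.0 kcal/mol and +2.1 kcal/mol; among those counted, this step lies inside that span. Given a further step of the class, the reaction energy at ωB97M-V/def2-TZVP is estimated as the one at M06-2X/def2-TZVP plus 1.6 kcal/mol, give or take 0.6 kcal/mol, that span's farthest reach from its median; such a margin covers the move from one level to the other and says nothing of the error left at the second. Worked on this step, 29.6 kcal/mol plus 1.6 kcal/mol makes 31.2 kcal/mol; the value computed at ωB97M-V/def2-TZVP is 31.3 kcal/mol; the two values lie 0.1 kcal/mol apart, inside the margin.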